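`O=[C:3]=[CH:7]Cl.Clc1ccccc1[CH:8]=[O:6]`

On the board we have the ketene `O=[C:3]=[CH:7]Cl`, with chlorine on C7 and the central carbon C3 double-bonded to its oxygen. Its partner is an aromatic aldehyde, and the aryl ring sits directly on the carbonyl carbon C8, which is bonded to O6. In one member the aldehyde is `[O:6]=[CH:8]c1ccccc1Cl`, the 2-chlorophenyl member, with chlorine on the ring position next to the one bearing C8. In the other it is `[O:6]=[CH:8]c1cc(F)cc(F)c1`, the 3,5-difluorophenyl member, with two fluorines on the ring. Two bonds form, C7-C8 and C3-O6, while C7-C3 and C8-O6 each drop to a single bond. The product as drawn is `O=[C:3]1[O:6][C@H:8](c2ccccc2Cl)[C@@H:7]1Cl`, with a four-membered ring. The one change is the aryl group on C8, an atom that gains a bond.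

Before any numbers, the forecaster reasoned that the ketene would be the electrophile and that O6 would be the nucleophile attacking C3. The forecaster expected anything that drains electron density from O6 to make the approach harder. It thought the two fluorines would withdraw by induction alone and leave O6 less nucleophilic. It argued that one chlorine would withdraw more weakly, and that a little lone-pair donation from its position could partly offset the effect. The forecaster concluded that the 2-chlorophenyl member should have the lower barrier, and it guessed a figure for the gap between the two.

The level is ωB97M-V/def2-TZVP//B3LYP-D3(BJ)/def2-SVP in the gas phase and the energies are given in electronic energy, unless something else is named; a barrier is counted from the separated molecules. The blind forecast that the 2-chlorophenyl member would have the lower barrier holds: the barrier in electronic energy above the separated molecules at ωB97M-V/def2-TZVP//B3LYP-D3(BJ)/def2-SVP in the gas phase for the 2-chlorophenyl member, 17.0 kcal/mol, is lower than that for the 3,5-difluorophenyl member, 19.1 kcal/mol. On the size of the gap, the blind forecast of 1.5 kcal/mol for the gap by which the 2-chlorophenyl member would lie below the other, both barriers taken in electronic energy above the separated molecules at ωB97M-V/def2-TZVP//B3LYP-D3(BJ)/def2-SVP in the gas phase, came out 0.6 kcal/mol too small, which counts as a hit. Read from one member to the other, the barrier in electronic energy above the separated molecules at ωB97M-V/def2-TZVP//B3LYP-D3(BJ)/def2-SVP in the gas phase of the 2-chlorophenyl member lies 2.1 kcal/mol below that of the 3,5-difluorophenyl member.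

Now we look at the two transition states. By bond order is meant the Wiberg bond order in the IAO basis, at B3LYP-D3(BJ)/def2-SVP. The group stands on C8. We ask about C7-C8, then about C3-O6: how far has each come, and how long is it? The two members are about the same in the C7-C8 distance, the C3-O6 distance, the mean share of their change in bond order that the two forming bonds have made and the synchronicity, all at the transition state. Within each member, we compare the two forming bonds: at the transition state of the 2-chlorophenyl member, C7-C8 is less advanced than C3-O6, and at the transition state of the 3,5-difluorophenyl member, C7-C8 is less advanced than C3-O6. As for the place on the path, the transition state is early in both members.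

Where does the step end? The reaction energy in electronic energy between the separate, relaxed molecules of the two sides at ωB97M-V/def2-TZVP//B3LYP-D3(BJ)/def2-SVP in the gas phase for the 3,5-difluorophenyl member, -34.8 kcal/mol, is higher than that for the 2-chlorophenyl member, -37.3 kcal/mol.

We finish with a second pair of barriers on the board: the barrier in electronic energy above the separated molecules at B3LYP-D3(BJ)/def2-SVP in the gas phase for the 3,5-difluorophenyl member, 13.1 kcal/mol, is higher than that for the 2-chlorophenyl member, 11.3 kcal/mol.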